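A: Here is the problem. Take the step `[H]/N=[C:3]1\[NH:1][C@@:6]1(C)[C:8](C)=O>>[H]/N=[C:3]([C:8](C)=O)\[C:6](C)=[N:1]/[H]`. How high is the barrier, and where does the saddle point stand between the two sides? The convention for the answer is this: unless something else is named, an energy here is an electronic energy at B3LYP-D3/TZVP in the gas phase, and a barrier is counted from the reactant as the data set optimised it on its own. Bond orders and charges are ours, at B3LYP-D3(BJ)/def2-SVP on the geometries of the RGD1 data set; the energies are that set's own, at B3LYP-D3/TZVP; the set assigned the saddle point to this reaction with a trained classifier, and it reports no path followed from it at a DFT level. The data set lists this step in the opposite direction: the side told here as the reactant is the one that it lists as the product, and the barrier told here is counted from the data set's own energies of the saddle point and of that side.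

B: Read me the reactant before anything else.

A: A three-membered ring of C3, N1 and C6. C3 carries an imine nitrogen outside the ring. C6 carries a methyl group and the acetyl carbon C8. The product is an open chain in which C3 holds the acetyl group and C6 is doubly bonded to N1.

B: So which bonds change?

A: C3-N1 breaks, which opens the ring. C8-C6 breaks and C3-C8 forms, so the acetyl group changes its neighbour. C6-N1 rises to a double bond. C3-C6 is drawn in both structures.

B: Then C3, N1, C6 and C8 are the reacting atoms, a ring of four at the transition state. What are the distances there?

A: The calculation gives C8-C6 at 1.78 Å and C3-N1 at 2.49 Å and C3-C8 at 2.24 Å at the transition state.

B: I want bond orders as well. In which scheme?

A: For these, the charges are IAO charges and the bond orders are of Wiberg's kind, in the IAO basis, at B3LYP-D3(BJ)/def2-SVP on the data set's geometries. For the departing acetyl carbon, the calculation gives C8-C6 with a bond order of 0.52 at the transition state and C3-C8 with a bond order of 0.20.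

B: And the ring bond to nitrogen?

A: The calculation gives C3-N1 with a bond order of 0.27, beside C6-N1 with a bond order of 1.26.

B: How far has each bond come, as a share of its own change?

A: On the ring opening and the loss of the acetyl group from C6: C3-N1 has made 79% of its change in bond order, and C8-C6 has made 47% of its change in bond order. On the new bond: C3-C8 has made 20% of its change in bond order.

B: Which of the two acetyl bonds is further along?

A: By the calculation, at the transition state, C8-C6 is further along than C3-C8.

B: Where does that place the saddle point as a whole?

A: By the calculation, on average the three forming and breaking bonds stand at 49% of their change in bond order at the transition state, and the saddle point is central.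

B: Does charge gather on any of the four atoms?

A: The calculation gives -0.60 e on N1 at the transition state and 0.40 e on C8.

B: Now the energies. What does the opening of the ring give back?

A: The calculation gives a reaction energy of -17.7 kcal/mol in electronic energy at B3LYP-D3/TZVP in the gas phase (between the molecules of the two sides, each as the data set optimised it on its own).

B: And the height of the barrier?

A: The calculation gives a 51.2 kcal/mol barrier in electronic energy at B3LYP-D3/TZVP in the gas phase (above the reactant as the data set optimised it on its own).

B: And for the back reaction?

A: There the calculation gives a 69.0 kcal/mol reverse barrier in electronic energy at B3LYP-D3/TZVP in the gas phase (above the product as the data set optimised it on its own).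

In short: a barrier of 51.2 kcal/mol in electronic energy at B3LYP-D3/TZVP in the gas phase (above the reactant as the data set optimised it on its own); a central transition state.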